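`C[N-:3][N+:8]#[C:5]c1ccccc1.CC(=O)[C:4]#[CH:9]`

The bonds of this reaction change in a ring of five atoms: N3, N8, C5, C4 and C9. Three of these atoms come from one reactant and two from the other. The reaction as drawn is `C[N-:3][N+:8]#[C:5]c1ccccc1.CC(=O)[C:4]#[CH:9]>>CC(=O)[c:4]1[c:5](-c2ccccc2)[n:8][n:3](C)[cH:9]1`. The step drawn here, read from left to right, is a 1,3-dipolar cycloaddition of a nitrile imine to an alkyne.

The first reactant, `C[N-:3][N+:8]#[C:5]c1ccccc1`, holds the chain C5, N8, N3. C5 carries the phenyl group and is joined to N8 by a triple bond. N8 bears the formal positive charge and is joined by a single bond to N3, which bears the formal negative charge and the methyl group. The second reactant, `CC(=O)[C:4]#[CH:9]`, has a triple bond between C4 and C9: C4 carries the acetyl group, and C9 is a terminal carbon with one hydrogen. C5 and N3 are the two ends of the chain, and C4 and C9 are the two ends of the triple bond. Two bonds form: C5-C4 links the carbon bearing the phenyl group to the carbon bearing the acetyl group, and N3-C9 links the nitrogen bearing the methyl group to the terminal carbon. The drawn product, `CC(=O)[c:4]1[c:5](-c2ccccc2)[n:8][n:3](C)[cH:9]1`, has a five-membered ring and carries no formal charges. On that ring the methyl group stands on N3, the phenyl group on C5 and the acetyl group on C4, and C9 keeps its hydrogen.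

Along the path, the level is B3LYP-D3(BJ)/def2-SVP in the gas phase and the energies are given in electronic energy, unless something else is named; a barrier is counted from the complex of the two partners. The bond orders are of Wiberg's kind, in the IAO basis and the charges are IAO charges. In the calculation, the path has a single stage.

Where along the stretch in which the bonds change does the transition state lie? 18% of the stretch of the path in which the bonds change lies before the transition state. How far have the two forming bonds come there? The two forming bonds have made 14% of their change in bond order at the transition state, on average: by that measure (under 40% early, over 60% late) it is early; where it lies on the way, in per cent of the stretch, is another measure. How high does the transition state stand? The calculation gives a barrier in electronic energy above the complex of the two partners at B3LYP-D3(BJ)/def2-SVP in the gas phase that comes to 5.3 kcal/mol. Beside it stands a barrier in electronic energy above the complex of the two partners at ωB97M-V/def2-TZVP//B3LYP-D3(BJ)/def2-SVP in the gas phase that comes to 6.9 kcal/mol.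

What do the atom pairs of C5-C4 and N3-C9 show on the stretch? 25% of the way along the stretch of the path in which the bonds change the electronic energy at B3LYP-D3(BJ)/def2-SVP in the gas phase lies 4.5 kcal/mol above the complex of the two partners; C5-C4 measures 2.46 Å (bond order 0.21), N3-C9 measures 2.08 Å (0.37). And what do C5-C4 and N3-C9 show near the close of the stretch? 99% of the way along that stretch the energy lies at -90.6 kcal/mol; C5-C4 measures 1.45 Å (bond order 1.23), N3-C9 measures 1.38 Å (1.23). At 99% of that stretch the path is not yet at its end: the energy there lies 17.1 kcal/mol above the minimum at the product end of the path. The step has a reaction energy in electronic energy between the minima at the two ends of the path at B3LYP-D3(BJ)/def2-SVP in the gas phase that comes to -107.7 kcal/mol.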